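Read the labels in `C[c:1]1nc[cH:6][n:2][n:4]1.Clc1ccccc1C[C:9]#[CH:3]>>C[c:1]1nc[cH:6][c:9](Cc2ccccc2Cl)[cH:3]1.[N:2]#[N:4]`. C1 of the six-membered ring carries the methyl group and stands between N4 and a further ring nitrogen. C6 carries a hydrogen and stands next to N2, and N2 and N4 are bonded to each other. On the alkyne, C3 is the end with a hydrogen, while C9 carries a methylene group, which is joined to a benzene ring bearing chlorine. The drawing asks C1-C3 and C6-C9 to form and C1-N4 and N2-C6 to break. N2 and N4 depart as dinitrogen, and the ring that remains is a pyridine.

The saddle point and the minima on both sides were optimised at B3LYP-D3(BJ)/def2-SVP; every other level here is a single point on those geometries. Which kind of step joins the two sides, and does the path stop on the way? The step drawn here, read from left to right, is a Diels-Alder reaction of a triazine or pyridazine with an alkyne in which dinitrogen leaves in the same kinetic step. From the saddle point the path followed at this level leads down to the aromatic ring and dinitrogen; at the bicyclic adduct's geometry, far below the saddle point, it crosses a nearly flat shelf, falling only a little, without stopping at a minimum: on this path cycloaddition and loss of dinitrogen are one step.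

How high does the saddle point stand above the two starting molecules, and how far does that number differ from level to level? Unless something else is named, barriers are counted from the separated molecules and given in electronic energy, in the gas phase, at B3LYP-D3(BJ)/def2-SVP. The saddle point stands at a barrier of 19.7 kcal/mol at B3LYP-D3(BJ)/def2-SVP in the gas phase, in electronic energy, above the separated molecules.

What do the single points assign to this saddle point? The calculation at the next level has a barrier of 17.1 kcal/mol at PBE0-D3(BJ)/def2-SVP//B3LYP-D3(BJ)/def2-SVP in the gas phase, in electronic energy, above the separated molecules. A second single point comes to a barrier of 23.4 kcal/mol at ωB97X-D/def2-SVP//B3LYP-D3(BJ)/def2-SVP in the gas phase, in electronic energy, above the separated molecules. The third yields a barrier of 23.5 kcal/mol at ωB97M-V/def2-TZVP//B3LYP-D3(BJ)/def2-SVP in the gas phase, in electronic energy, above the separated molecules. Last comes a barrier of 21.1 kcal/mol at M06-2X/6-31G(d)//B3LYP-D3(BJ)/def2-SVP in the gas phase, in electronic energy, above the separated molecules.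

What of the whole change, from the starting molecules to the pyridine and dinitrogen? The step comes with a -97.9 kcal/mol reaction energy at B3LYP-D3(BJ)/def2-SVP in the gas phase, in electronic energy, between the separate, relaxed molecules of the two sides. In the same sequence, the single points yield a -99.2 kcal/mol reaction energy at PBE0-D3(BJ)/def2-SVP//B3LYP-D3(BJ)/def2-SVP in the gas phase, in electronic energy, between the separate, relaxed molecules of the two sides and a -99.8 kcal/mol reaction energy at ωB97X-D/def2-SVP//B3LYP-D3(BJ)/def2-SVP in the gas phase, in electronic energy, between the separate, relaxed molecules of the two sides. Beside them stand a -99.7 kcal/mol reaction energy at ωB97M-V/def2-TZVP//B3LYP-D3(BJ)/def2-SVP in the gas phase, in electronic energy, between the separate, relaxed molecules of the two sides and a -99.0 kcal/mol reaction energy at M06-2X/6-31G(d)//B3LYP-D3(BJ)/def2-SVP in the gas phase, in electronic energy, between the separate, relaxed molecules of the two sides.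

How large is each shift in the barrier against the geometry's own level? For the first single point, going from B3LYP-D3(BJ)/def2-SVP to PBE0-D3(BJ)/def2-SVP//B3LYP-D3(BJ)/def2-SVP, in electronic energy in the gas phase, lowers the barrier, counted from the separated molecules, by 2.6 kcal/mol. For the second, going from B3LYP-D3(BJ)/def2-SVP to ωB97X-D/def2-SVP//B3LYP-D3(BJ)/def2-SVP, in electronic energy in the gas phase, raises the barrier, counted from the separated molecules, by 3.7 kcal/mol. With the third, going from B3LYP-D3(BJ)/def2-SVP to ωB97M-V/def2-TZVP//B3LYP-D3(BJ)/def2-SVP, in electronic energy in the gas phase, raises the barrier, counted from the separated molecules, by 3.8 kcal/mol. Finally, going from B3LYP-D3(BJ)/def2-SVP to M06-2X/6-31G(d)//B3LYP-D3(BJ)/def2-SVP, in electronic energy in the gas phase, raises the barrier, counted from the separated molecules, by 1.4 kcal/mol.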